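What sits at the reacting atoms, read from the drawing: `C[C:9](=O)[CH2:1]N/[C:8](C)=[N:6]/O>>C[C:9](=O)[N:6](O)[C@@:8]1(C)N[CH2:1]1`. The bonds that change in this step: a carbon-carbon bond forms, a carbon-nitrogen bond forms, a carbon-carbon bond breaks and a carbon-nitrogen double bond becomes a single bond; the members of its class, steps that start from one molecule, drawn from a public data set and recomputed here, share this pattern. Of a structure only the changing bonds, and which of them have an atom in common, decide on membership; 10 non-hydrogen atoms is the largest member's size.

The reactant is one open chain. C9 is a ketone carbonyl carbon carrying a methyl group and C1. C1 is a methylene, and its other neighbour is a nitrogen with one hydrogen, which is bonded to C8. C8 carries a second methyl group and is double-bonded to N6, and N6 bears a hydroxyl group. That nitrogen is the one atom between C1 and C8, while C9 and N6 stand at the outer ends of the reacting stretch.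

C1-C9 breaks, which takes the acetyl group off the methylene. C9-N6 forms, and the acetyl group ends up on nitrogen. C1-C8 forms as well, and C8-N6 drops to a single bond. At the saddle point the reacting atoms C1, C8, N6 and C9 form a ring of four atoms.

The product is an aziridine, its three-membered ring made of C1, C8 and the nitrogen with its hydrogen. C8 is now a ring carbon bearing N6, drawn with a defined configuration, and N6 bears both the hydroxyl and the acetyl group.

Counted from the minimum at the reactant end of the path: electronic energies, gas phase, geometries from B3LYP-D3(BJ)/def2-SVP throughout. From B3LYP-D3(BJ)/def2-SVP to ωB97M-V/def2-TZVP this step's barrier goes from 74.4 kcal/mol to 70.9 kcal/mol: by -3.5 kcal/mol. The 101 steps of its class computed alike show -0.3 kcal/mol in the median for that change, eight of ten between -3.8 kcal/mol and +4.2 kcal/mol: this step lies inside that span. The class's median move is small, -0.3 kcal/mol, so it is the allowance that counts; for a next step computed alike expect the barrier at ωB97M-V/def2-TZVP within 4.5 kcal/mol of its barrier at B3LYP-D3(BJ)/def2-SVP plus the class's median: eight of ten or more of the counted steps lay inside. With nothing added this step's barriers at B3LYP-D3(BJ)/def2-SVP and at ωB97M-V/def2-TZVP lie 3.5 kcal/mol apart; the class's median added gives a sum of 74.1 kcal/mol, 3.2 kcal/mol away: within the allowance. This step is itself among the 101 steps counted.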